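`O=[N+]([O-])c1ccc([C@@:9]2(C(F)(F)F)[CH2:8][C:5](=O)[O:6]2)cc1`

Two bonds have to break, C8-C9 and O6-C5, in the reaction `O=[N+]([O-])c1ccc([C@@:9]2(C(F)(F)F)[CH2:8][C:5](=O)[O:6]2)cc1>>O=[C:5]=[CH2:8].O=[N+]([O-])c1ccc([C:9](C(F)(F)F)=[O:6])cc1`. The step drawn here, read from left to right, is a [2+2] cycloreversion of a beta-lactone to a ketene and a carbonyl compound. The starting material is a single molecule, a four-membered lactone whose ring runs through C5, O6, C9 and C8. C5 is the carbonyl carbon of the lactone, and it holds an unlabelled carbonyl oxygen, the ring oxygen O6 and the methylene carbon C8. Besides O6 and C8, C9 carries a trifluoromethyl group and a para-nitrophenyl ring, and it is the one stereocentre in the molecule. C8 bears two hydrogens and no other substituent. On the right stand two separate molecules. C5 and C8 leave as the ketene, `[CH2:8]=[C:5]=O`, where C8-C5 rises to a double bond and C5 has a double bond on each side. O6 stays on C9 and goes with it into the ketone, `[O:6]=[C:9](c1ccc([N+](=O)[O-])cc1)C(F)(F)F`, where C9-O6 rises to a double bond. That ketone is an aryl trifluoromethyl ketone, with C9 as its carbonyl carbon, joined to the trifluoromethyl group and the para-nitrophenyl ring. Neither product has a stereocentre. Nothing was optimised in a solvent model: the gas-phase geometries are kept, and the energy in such a model is computed on them as they are; a barrier is counted from the reactant at its lowest located minimum; the barriers told here are electronic energies, all at B3LYP-D3(BJ)/def2-SVP. In a conductor-like polarizable continuum model of acetonitrile this step's barrier is 55.1 kcal/mol; in the SMD (solvation model based on density) continuum model of acetonitrile it is 55.7 kcal/mol, and the shift is +0.6 kcal/mol. Across the 167 steps counted in this class, this change of model moves the barrier by +0.5 kcal/mol in the median; +0.3 kcal/mol to +0.8 kcal/mol covers eight of ten steps; this step is one of the counted; it lies within that span. If a further step of this class is in question, the class's rule gives that step's barrier in the SMD model of acetonitrile as the one in the conductor-like model of acetonitrile plus 0.5 kcal/mol; the margin that goes with the estimate is 0.3 kcal/mol, the span's greatest distance from the median; that margin is on the change of model alone; the margin of this class is larger than half of its median shift (0.3 kcal/mol against 0.5 kcal/mol): in eight of ten counted steps the barrier shifts the same way, by +0.3 kcal/mol at one end and +0.8 kcal/mol at the other. With this step's own numbers the rule reads 55.1 kcal/mol plus 0.5 kcal/mol, or 55.6 kcal/mol; the barrier computed in the SMD model of acetonitrile is 55.7 kcal/mol; the gap, 0.1 kcal/mol, lies inside the margin; without the 0.5 kcal/mol of the rule the gap is 0.6 kcal/mol.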